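`C/[N:6]=[C:3](\C)[O:9][C:2](=O)c1ccco1`

The reactant carries a carbonyl carbon, C2, that bears a furan ring and is bonded to O9. O9 is in turn bonded to C3, which holds a methyl group and a double bond to N6, and N6 bears a second methyl group. The reaction as drawn is `C/[N:6]=[C:3](\C)[O:9][C:2](=O)c1ccco1>>C[N:6]([C:3](C)=[O:9])[C:2](=O)c1ccco1`. As drawn, from left to right, this step is a Mumm rearrangement. The N6-C2 bond forms, the O9-C2 bond breaks, C3-O9 rises to a double bond and C3-N6 drops to a single bond, so the carbonyl group on C2 moves from O9 to N6.

From the structures one would expect the lone pair on N6 to attack the electrophilic carbon C2. The forecaster reasoned that the growing carbonyl at C3 would compensate for the bond lost at O9. The forecaster judged that a cyclic passage through N6, C3, O9 and C2 would force poor orbital alignment and that this would push the barrier up. The forecaster reasoned that exchanging a carbon-nitrogen double bond for a carbon-oxygen double bond would be favourable and that two carbonyl groups sharing the nitrogen lone pair would stabilise the product further. The step should therefore run clearly downhill.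

What follows is electronic energy at ωB97M-V/def2-TZVP on geometries from B3LYP-D3(BJ)/def2-SVP in the gas phase wherever nothing else is named, with each barrier counted from the reactant at its lowest located minimum. For the saddle point, the calculation gives a barrier in electronic energy above the reactant at its lowest located minimum at ωB97M-V/def2-TZVP//B3LYP-D3(BJ)/def2-SVP in the gas phase that comes to 20.3 kcal/mol. The blind forecast of 30.0 kcal/mol for the barrier in electronic energy above the reactant at its lowest located minimum at ωB97M-V/def2-TZVP//B3LYP-D3(BJ)/def2-SVP in the gas phase lies 9.7 kcal/mol over the calculated value.

The bare electronic energy is only the first of several ways to state this climb. A first correction yields a barrier in electronic energy with zero-point energy above the reactant at its lowest located minimum at ωB97M-V/def2-TZVP//B3LYP-D3(BJ)/def2-SVP in the gas phase that comes to 19.3 kcal/mol. Next comes a barrier in enthalpy above the reactant at its lowest located minimum at ωB97M-V/def2-TZVP//B3LYP-D3(BJ)/def2-SVP in the gas phase that comes to 19.1 kcal/mol. Going from electronic energy to enthalpy at B3LYP-D3(BJ)/def2-SVP in the gas phase lowers the barrier, counted from the reactant at its lowest located minimum, by 1.2 kcal/mol. The sequence continues with a barrier in free energy (harmonic, 1 atm) above the reactant at its lowest located minimum at ωB97M-V/def2-TZVP//B3LYP-D3(BJ)/def2-SVP in the gas phase that comes to 19.9 kcal/mol. Going from electronic energy to free energy (harmonic, 1 atm) at B3LYP-D3(BJ)/def2-SVP in the gas phase moves the barrier, counted from the reactant at its lowest located minimum, by 0.4 kcal/mol, which counts as about the same. Treating the low modes separately leads to a barrier in free energy (low modes after Grimme, 1 atm) above the reactant at its lowest located minimum at ωB97M-V/def2-TZVP//B3LYP-D3(BJ)/def2-SVP in the gas phase that comes to 19.7 kcal/mol. Going from electronic energy to free energy (low modes after Grimme, 1 atm) at B3LYP-D3(BJ)/def2-SVP in the gas phase moves the barrier, counted from the reactant at its lowest located minimum, by 0.6 kcal/mol, which counts as about the same.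

A standard state names the reference to which each species is referred in a free energy; for a dissolved species that reference is a fixed concentration. On that footing the calculation arrives at a barrier in free energy (harmonic, 1 M) above the reactant at its lowest located minimum at ωB97M-V/def2-TZVP//B3LYP-D3(BJ)/def2-SVP in the gas phase that comes to 19.9 kcal/mol. Its partner is a barrier in free energy (low modes after Grimme, 1 M) above the reactant at its lowest located minimum at ωB97M-V/def2-TZVP//B3LYP-D3(BJ)/def2-SVP in the gas phase that comes to 19.7 kcal/mol.

The level of theory is the next thing to vary. Keeping the structures of the saddle point and of the minima on both sides as B3LYP-D3(BJ)/def2-SVP gave them, the barrier in electronic energy above the reactant at its lowest located minimum in the gas phase is 19.4 kcal/mol at B3LYP-D3(BJ)/def2-SVP, 20.8 kcal/mol at B3LYP/6-31G(d), 19.9 kcal/mol at ωB97X-D/def2-SVP and 20.3 kcal/mol at ωB97M-V/def2-TZVP. Set against B3LYP-D3(BJ)/def2-SVP, B3LYP/6-31G(d)//B3LYP-D3(BJ)/def2-SVP raises the barrier, counted from the reactant at its lowest located minimum, by 1.4 kcal/mol, both in electronic energy in the gas phase. Set against B3LYP-D3(BJ)/def2-SVP, ωB97X-D/def2-SVP//B3LYP-D3(BJ)/def2-SVP moves the barrier, counted from the reactant at its lowest located minimum, by 0.5 kcal/mol, which counts as about the same, both in electronic energy in the gas phase.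

The step leads on to the product. The path ends with a reaction energy of -15.2 kcal/mol in electronic energy between the minima at the two ends of the path at ωB97M-V/def2-TZVP//B3LYP-D3(BJ)/def2-SVP in the gas phase. The density functional of the geometries gives a reaction energy of -16.8 kcal/mol in electronic energy between the minima at the two ends of the path at B3LYP-D3(BJ)/def2-SVP in the gas phase. The separated species show a reaction energy of -15.9 kcal/mol in electronic energy between the separate, relaxed molecules of the two sides at ωB97M-V/def2-TZVP//B3LYP-D3(BJ)/def2-SVP in the gas phase. The blind forecast of -17.0 kcal/mol for the reaction energy in electronic energy between the separate, relaxed molecules of the two sides at ωB97M-V/def2-TZVP//B3LYP-D3(BJ)/def2-SVP in the gas phase lies 1.1 kcal/mol under the calculated value and counts as a hit.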